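Begin with what flanks the turning bond: in each of your two molecules a phenyl ring carries a chlorine on both carbons beside that bond, and it is joined to a carbon of a five-membered ring that holds two nitrogens. Here they are: compound P, `Clc1cccc(Cl)[c:6]1-[c:3]1[n+](o[n:4][c:1]1-[c:7]1[c:2]([Cl:5])ccc[c:8]1Cl)[O-]`, and compound Q, `CC(O)(c1[cH:9][n:19](-[c:10]2ccc(c[cH:11]2)-c2cc(S(=O)(C)=O)ccc2)[c:17]([n:14]1)-[c:13]1[c:12](ccc[c:18]1[Cl:16])[Cl:15])C`. Which of them crosses the lower barrier?

The step, each time, is the passage of two linked aromatic rings through one plane. Picture each axis as a spindle, with the phenyl ring spinning about it while the five-membered ring stays put, and each chlorine-bearing carbon sweeping past a partner on the other ring. In compound P the five-membered ring has an oxygen between its two nitrogens, and one of those nitrogens carries a further oxygen of its own. In compound Q the two ring nitrogens stand on either side of the axis carbon. What differs at the moving part, then, is the ring that receives the phenyl group and the atom that holds the second aryl group. The origin of geometries and energies is OrbMol v2, which is a neural network potential.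

Take compound P first, and read around C1. Of the four atoms beside the axis of compound P, C3 bears an aryl ring, N4 is bare, C2 bears a chlorine and C8 bears a chlorine. The aryl ring on C3 is a second phenyl ring, joined through C6, with two chlorines flanking its own bond. In the flat form of compound P C2 lines up with N4, and C8 with C3. At the saddle point the twist about C7-C1 of compound P comes to 0°; it is about 65° before the turn and about 65° after the turn. C3-C6 of compound P turns as well on the way. At the transition state, where C2 of compound P meets N4, Cl5···N4 is down to 2.72 Å. Energies are gas-phase electronic energy, measured from the first minimum. On that scale the turn meets a 17.4 kcal/mol barrier for compound P. Each barrier comes from one starting conformer only. End minus start of compound P comes to 0.0 kcal/mol, and the two count as level.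

The same walk works for compound Q: name the neighbours, pair them, then follow the distances. Its aryl group is a phenyl ring bearing a further phenyl ring with a methylsulfonyl group, and the far side of its five-membered ring holds a carbon with a hydroxyl and two methyl groups. Of the four atoms beside the axis of compound Q, N19 bears an aryl ring, N14 is bare, C18 bears a chlorine and C12 bears a chlorine. Going through the plane brings N19 of compound Q past C12 and N14 past C18. Before the turn the twist about C17-C13 of compound Q is about 80°, at the transition state 6°, after the turn about 80°. The dihedral angle N19-C17-C13-C18 of compound Q is 176° in the transition state. Where N19 of compound Q passes C12, the nearest approach is C10···Cl15 at 2.86 Å. At the saddle point, where N14 of compound Q meets C18, N14···Cl16 is down to 2.74 Å. C17-C13 of compound Q reads 1.50 Å in the transition state, against 1.48 Å before the turn and 1.48 Å after the turn. The group joined through N19-C10 of compound Q turns as well. Its path runs over a saddle point 25.0 kcal/mol above the start for compound Q. End minus start of compound Q comes to 0.1 kcal/mol, and the two count as level.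

Now for your answer. Compound P passes over a barrier 7.6 kcal/mol lower than that of compound Q. Keep both drawings beside that figure, with the methylsulfonyl group and the oxide oxygen in view. The molecules differ in more than the groups next to the axis. One note on where the energies come from. The potential imitates ωB97M-V/def2-TZVPD. And one last note on the search itself. Each molecule has a single computed transition state here, and more may exist.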